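`C=CC[N:2]=[N+:5]=[N-:3].CC[C:8](C)=[CH2:4]>>C=CC[N:2]1[N:5]=[N:3][CH2:4][C@:8]1(C)CC`

`C[N:2]=[N+:5]=[N-:3].CC[C:8](C)=[CH2:4]>>CC[C@:8]1(C)[N:2](C)[N:5]=[N:3][CH2:4]1`

As drawn, from left to right, either reaction is a 1,3-dipolar cycloaddition of an azide to an alkene.

One group separates the two reactions: on N2, the allyl member carries an allyl group and the methyl member a methyl group. The remainder of the two drawings is shared. Each azide is a chain of three nitrogens, N2, N5 and N3, with the formal positive charge on the central N5 and the formal negative charge on the terminal N3. The partner in both reactions is one alkene, whose double bond joins C4, a terminal methylene carbon, to C8, which bears a methyl and an ethyl group. Two bonds form: N2-C8 and N3-C4. N2-N5 drops to a single bond, and C8-C4 drops to a single bond. The varied group therefore stands directly on a reacting atom, for N2 is the azide nitrogen that forms the new bond to C8. In the allyl member, the carbon-carbon double bond of the group lies one methylene carbon away from N2 and is unchanged in the drawing. Each product is a triazoline, a five-membered ring of N2, N5, N3, C4 and C8 with a double bond between N5 and N3. Its C8 is a ring carbon bearing the methyl and ethyl groups.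

The zero of both barriers is the separated molecules; all barriers here are electronic energies from one level, B3LYP-D3(BJ)/def2-SVP; which barrier is the lower is said only for gaps over 1.0 kcal/mol; the energies in both media rest on the geometries optimised in the gas phase. For the allyl member the barrier in the gas phase is 13.8 kcal/mol, for the methyl member it is 14.6 kcal/mol; the gap, 0.8 kcal/mol, is too close to call. The allyl member's barrier stands at 14.6 kcal/mol and the methyl member's at 15.7 kcal/mol in a conductor-like polarizable continuum model of acetonitrile: the two lie 1.1 kcal/mol apart, and the allyl member has the lower barrier. Between the gas phase and the conductor-like model of acetonitrile the two barriers move by +0.8 kcal/mol (the allyl member) and +1.1 kcal/mol (the methyl member); the methyl member's barrier less the allyl member's makes a gap of +0.8 kcal/mol before the change and of +1.1 kcal/mol after, a move of 0.3 kcal/mol. With 490 pairs of 505 reactions of this class counted, 1.4 kcal/mol is the median size of a barrier's move and 0.5 kcal/mol that of a gap's; eight of ten gaps move by 1.1 kcal/mol or less; 278 of the pairs have a gap that is called in the gas phase: in the conductor-like model of acetonitrile the order is kept in 228 of these, turned round in none and too close to call in 50; this pair is among those counted. For a further pair of this class, take the gap in the gas phase as the estimate of the gap in the conductor-like model of acetonitrile, usually to within 1.1 kcal/mol; the barriers themselves move at least twice as far: 1.4 kcal/mol in the median against 0.5 kcal/mol; these numbers are on the change of medium alone, not on how true the continuum model is. With 0.3 kcal/mol, the move of this pair's gap lies within the 1.1 kcal/mol that eight of ten keep; too close to call in the gas phase, the pair's order is called in the conductor-like model of acetonitrile: the allyl member has the lower barrier.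

How often such an estimate holds was counted on some computed cases of the class; for further cases it may hold less often.

B3LYP-D3(BJ)/def2-SVP puts the gas-phase barriers too low: on the same geometries ωB97M-V/def2-TZVP gives 20.9 kcal/mol for the allyl member and 20.9 kcal/mol for the methyl member.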